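You have two molecules in front of you, so what sits at their reacting atoms? In the alkene `CC(=O)O[CH:10]=[CH2:8]`, C10 carries one hydrogen and the oxygen of an acetate group, and C8 is a methylene end with two hydrogens. In the peracid `O=[N+]([O-])c1cccc([C:3](=[O:4])[O:1][OH:6])c1`, the chain runs from C3 through O1 to O6, and O6 ends it with H6. C3 also has a double bond to O4, and it stands on a benzene ring. A nitro group sits on that ring, with one ring carbon between its carbon and the carbon that bears C3. Written out whole, the step is `CC(=O)O[CH:10]=[CH2:8].O=[N+]([O-])c1cccc([C:3](=[O:4])[O:1][OH:6])c1>>CC(=O)O[C@H:10]1[CH2:8][O:6]1.O=[N+]([O-])c1cccc([C:3]([OH:4])=[O:1])c1`. As drawn, from left to right, this step is an epoxidation of an alkene by a peracid (the Prilezhaev reaction).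

Which bonds of the peracid are lost? Two bonds break, O6-O1 and O6-H6, and O6 leaves that molecule altogether. Where does O6 go? It goes to the alkene: C8-O6 forms and C10-O6 forms, and C8-C10 drops to a single bond. And H6? It does not go with O6, and H6-O4 forms in the same step. At the other end of the chain, O1-C3 rises to a double bond and C3-O4 drops to a single bond. What is new in the products? One is an epoxide, a three-membered ring of C8, C10 and O6, and C10 keeps its acetate oxygen. The other is a carboxylic acid, with O1 as the double-bonded oxygen on C3 and O4 as the hydroxyl oxygen. The acetate group and the nitro group take no part in any of these changes.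

The geometries come from B3LYP-D3(BJ)/def2-SVP; the barriers, electronic energies in the gas phase, count from the separated molecules. The barrier of this step: 25.1 kcal/mol at M06-2X/def2-TZVP; 20.9 kcal/mol at ωB97M-V/def2-TZVP; the move, -4.2 kcal/mol. Of its class 176 steps are computed alike: for them that move has a median of -3.9 kcal/mol, and eight of ten lie between -4.4 kcal/mol and -3.1 kcal/mol: this step lies inside that span. In eight of ten or more of these steps the class's median, added to the barrier at M06-2X/def2-TZVP, gave the barrier at ωB97M-V/def2-TZVP to within 0.8 kcal/mol: on a next step of the class computed alike allow for that much. On this step itself 25.1 kcal/mol with the median added gives 21.2 kcal/mol, 0.3 kcal/mol from the 20.9 kcal/mol at ωB97M-V/def2-TZVP: within that allowance; with nothing added the two barriers lie 4.2 kcal/mol apart; this step is itself among the 176 steps counted.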